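`COc1ccc([C:7]2=[C:3](C)[CH2:8][N:4]=[N:1][CH2:5]2)cc1`

I start with the drawing. The ring has six members. C7 carries a methoxyphenyl ring and C3 carries a methyl group, and C7 and C3 are joined by a double bond. C8 links C3 to N4. C5 links C7 to N1. C8 and C5 are methylene carbons, and N1 and N4 are joined by a double bond.

The step I have to follow is `COc1ccc([C:7]2=[C:3](C)[CH2:8][N:4]=[N:1][CH2:5]2)cc1>>COc1ccc([C:7]([C:3](C)=[CH2:8])=[CH2:5])cc1.[N:4]#[N:1]`.

C8-N4 and C5-N1 break. C8-C3 and C7-C5 rise to double bonds, N1-N4 rises to a triple bond, and C3-C7 drops to a single bond. The two nitrogens leave as dinitrogen, and an open chain with two double bonds stays behind.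

The step drawn here, read from left to right, is a retro-Diels-Alder loss of dinitrogen from a 3,6-dihydropyridazine to a diene.

How high is the climb, and how far down does it end? The forecaster reasoned that rings of this type would lose dinitrogen readily. It reasoned that both carbon-nitrogen bonds would stretch in concert. It expected the two substituents to ease the loss a little through conjugation with the developing diene. The forecaster reasoned that dinitrogen was a very stable molecule to release. It expected the diene to be conjugated internally and with the methoxyphenyl ring, and it expected a strongly exothermic step.

Now I need energies. What follows is electronic energy at ωB97M-V/def2-TZVP on geometries from B3LYP-D3(BJ)/def2-SVP in the gas phase wherever nothing else is named, with each barrier counted from the reactant at its lowest located minimum.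

I begin with the bare saddle point. The climb comes out as a barrier of 15.1 kcal/mol in electronic energy above the reactant at its lowest located minimum at ωB97M-V/def2-TZVP//B3LYP-D3(BJ)/def2-SVP in the gas phase. The blind forecast of 24.0 kcal/mol for the barrier in electronic energy above the reactant at its lowest located minimum at ωB97M-V/def2-TZVP//B3LYP-D3(BJ)/def2-SVP in the gas phase was 8.9 kcal/mol too high.

I go on one kind of energy at a time. Zero-point energy brings me to a barrier of 13.2 kcal/mol in electronic energy with zero-point energy above the reactant at its lowest located minimum at ωB97M-V/def2-TZVP//B3LYP-D3(BJ)/def2-SVP in the gas phase. Enthalpy brings me to a barrier of 13.4 kcal/mol in enthalpy above the reactant at its lowest located minimum at ωB97M-V/def2-TZVP//B3LYP-D3(BJ)/def2-SVP in the gas phase.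

Next comes the quantity that enters a rate, the work it takes to reach the saddle point at fixed temperature and pressure. I now write down a barrier of 13.1 kcal/mol in free energy (harmonic, 1 atm) above the reactant at its lowest located minimum at ωB97M-V/def2-TZVP//B3LYP-D3(BJ)/def2-SVP in the gas phase. I check the shift on its own: going from electronic energy to free energy (harmonic, 1 atm) at B3LYP-D3(BJ)/def2-SVP in the gas phase lowers the barrier, counted from the reactant at its lowest located minimum, by 2.0 kcal/mol.

Now the low modes. The treatment after Grimme gives a barrier of 13.1 kcal/mol in free energy (low modes after Grimme, 1 atm) above the reactant at its lowest located minimum at ωB97M-V/def2-TZVP//B3LYP-D3(BJ)/def2-SVP in the gas phase.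

Now the standard state. The harmonic treatment gives a barrier of 13.1 kcal/mol in free energy (harmonic, 1 M) above the reactant at its lowest located minimum at ωB97M-V/def2-TZVP//B3LYP-D3(BJ)/def2-SVP in the gas phase. The treatment after Grimme gives a barrier of 13.1 kcal/mol in free energy (low modes after Grimme, 1 M) above the reactant at its lowest located minimum at ωB97M-V/def2-TZVP//B3LYP-D3(BJ)/def2-SVP in the gas phase.

Where does the count start? Only one molecule goes in, and the path has a minimum of its own at the reactant end. That start gives a barrier of 15.1 kcal/mol in electronic energy above the minimum at the reactant end of the path at ωB97M-V/def2-TZVP//B3LYP-D3(BJ)/def2-SVP in the gas phase.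

Now I follow the step to its end. The path has a reaction energy of -35.5 kcal/mol in electronic energy between the minima at the two ends of the path at ωB97M-V/def2-TZVP//B3LYP-D3(BJ)/def2-SVP in the gas phase. I also note a reaction energy of -30.4 kcal/mol in electronic energy between the minima at the two ends of the path at B3LYP-D3(BJ)/def2-SVP in the gas phase. The separated products give a reaction energy of -34.4 kcal/mol in electronic energy between the separate, relaxed molecules of the two sides at ωB97M-V/def2-TZVP//B3LYP-D3(BJ)/def2-SVP in the gas phase. The blind forecast of -52.0 kcal/mol for the reaction energy in electronic energy between the separate, relaxed molecules of the two sides at ωB97M-V/def2-TZVP//B3LYP-D3(BJ)/def2-SVP in the gas phase was 17.6 kcal/mol too low.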